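Notes to self, structures first: `c1ccc([CH:7]=[N+:3]=[N-:2])cc1.C/[CH:8]=[CH:5]\C=O>>C[C@H:8]1[C@@H:7](c2ccccc2)[N:3]=[N:2][C@H:5]1C=O`. C7 carries the phenyl ring and is doubly bonded to N3, and N2 sits at the end of that chain. C5 carries the aldehyde group, C8 carries the methyl group, and the two groups are drawn cis across the C8-C5 double bond.

The step drawn here, read from left to right, is a 1,3-dipolar cycloaddition of a diazo compound to an alkene.

Two bonds form, C7-C8 and N2-C5, and they close a five-membered ring of C5, C8, C7, N3 and N2. C7-N3 drops to a single bond, and C8-C5 drops to a single bond. The transition state I am looking at is s-cis: the carbonyl group on C5 has its oxygen on the same side of its bond to C5 as the double bond C8-C5.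

How high should the climb be? The forecaster reasoned that the aldehyde group would lower the acceptor orbital of the alkene, and it expected that to ease the barrier. The methyl group on C8 should push the barrier up a bit by donating electron density. The forecaster expected a strongly downhill reaction, since two pi bonds would be traded for two sigma bonds. The forecaster judged that the azo linkage left in the ring would be a fair energy sink but would repay less than the lost conjugation costs.

Now the energies. Here the level is ωB97M-V/def2-TZVP//B3LYP-D3(BJ)/def2-SVP in the gas phase, energies are told in electronic energy and a barrier is measured from the separated molecules, save where something else is named. The calculation lands on a barrier that comes to 10.6 kcal/mol in electronic energy above the separated molecules at ωB97M-V/def2-TZVP//B3LYP-D3(BJ)/def2-SVP in the gas phase. The blind forecast of 15.0 kcal/mol for the barrier in electronic energy above the separated molecules at ωB97M-V/def2-TZVP//B3LYP-D3(BJ)/def2-SVP in the gas phase proved 4.4 kcal/mol too high.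

Next I walk through the kinds of energy. Zero-point energy comes first, with a barrier that comes to 12.4 kcal/mol in electronic energy with zero-point energy above the separated molecules at ωB97M-V/def2-TZVP//B3LYP-D3(BJ)/def2-SVP in the gas phase. Enthalpy brings a barrier that comes to 11.6 kcal/mol in enthalpy above the separated molecules at ωB97M-V/def2-TZVP//B3LYP-D3(BJ)/def2-SVP in the gas phase. Moving to free energy, the step has a barrier that comes to 25.9 kcal/mol in free energy (harmonic, 1 atm) above the separated molecules at ωB97M-V/def2-TZVP//B3LYP-D3(BJ)/def2-SVP in the gas phase.

The low-mode treatment after Grimme gives each vibration an entropy between that of a harmonic oscillator and that of a free rotor, closer to the rotor the softer the vibration, while zero-point energy and enthalpy stay harmonic.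

With that treatment the step has a barrier that comes to 26.5 kcal/mol in free energy (low modes after Grimme, 1 atm) above the separated molecules at ωB97M-V/def2-TZVP//B3LYP-D3(BJ)/def2-SVP in the gas phase. Switching the standard state brings a barrier that comes to 24.0 kcal/mol in free energy (harmonic, 1 M) above the separated molecules at ωB97M-V/def2-TZVP//B3LYP-D3(BJ)/def2-SVP in the gas phase. The Grimme version of that is a barrier that comes to 24.6 kcal/mol in free energy (low modes after Grimme, 1 M) above the separated molecules at ωB97M-V/def2-TZVP//B3LYP-D3(BJ)/def2-SVP in the gas phase.

Every count so far started from the separated molecules. The other starting point is the complex, which gives a barrier that comes to 16.6 kcal/mol in electronic energy above the complex of the two partners at ωB97M-V/def2-TZVP//B3LYP-D3(BJ)/def2-SVP in the gas phase. In free energy the same start gives a barrier that comes to 20.4 kcal/mol in free energy (harmonic, 1 M) above the complex of the two partners at ωB97M-V/def2-TZVP//B3LYP-D3(BJ)/def2-SVP in the gas phase. Counted from the complex of the two partners the barrier in electronic energy at B3LYP-D3(BJ)/def2-SVP in the gas phase is 7.5 kcal/mol higher than counted from the separated molecules. Keep basis-set superposition in mind: with a double-zeta basis, partners that sit close use each other's basis functions, so the complex and the saddle point both come out a few kcal/mol too low relative to the separated molecules.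

Where does the step lead? The path closes with a -24.4 kcal/mol reaction energy in electronic energy between the minima at the two ends of the path at ωB97M-V/def2-TZVP//B3LYP-D3(BJ)/def2-SVP in the gas phase. The calculation also gives a -14.6 kcal/mol reaction energy in electronic energy between the minima at the two ends of the path at B3LYP-D3(BJ)/def2-SVP in the gas phase. The two sides show a -32.6 kcal/mol reaction energy in electronic energy between the separate, relaxed molecules of the two sides at ωB97M-V/def2-TZVP//B3LYP-D3(BJ)/def2-SVP in the gas phase. As for the overall energy change, the blind forecast of -37.0 kcal/mol for the reaction energy in electronic energy between the separate, relaxed molecules of the two sides at ωB97M-V/def2-TZVP//B3LYP-D3(BJ)/def2-SVP in the gas phase proved 4.4 kcal/mol too low.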